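`CC1(O)C[O:2][CH2:7]1`

C7 is a ring methylene carbon: it carries the hydrogens H7a and H7b, and it is bonded on one side to the ring oxygen O2 and on the other to a ring carbon that bears a methyl group and a hydroxyl group. The step as drawn is `CC1(O)C[O:2][CH2:7]1>>C[C@@]1(O)C[O+:2]=[C-:7]1.[H][H]`.

In this step, as in every member of its class, a hydrogen-hydrogen bond forms, two carbon-hydrogen bonds break and a carbon-oxygen single bond becomes a double bond; the members are steps that start from one molecule, all from two public data sets and recomputed here. Membership goes by the changing bonds and by which of them share an atom, not by what else the molecule bears; the largest member has 8 non-hydrogen atoms.

The starting molecule is an oxetane, a saturated ring of four atoms, three carbons and one oxygen, with the methyl and hydroxyl groups sharing the carbon opposite the oxygen. Two methylene groups flank the ring oxygen, and C7 is the one that reacts. C7 starts with four single bonds and no charge, and O2 starts with two single bonds to carbon, no hydrogen and no charge. Both hydrogens that react stand on the same carbon. C7-H7a and C7-H7b break, H7a-H7b forms, and the two hydrogens end up as one molecule of dihydrogen. C7-O2 rises to a double bond. At the saddle point, C7, H7a and H7b form a three-membered ring, and O2 lies outside it. In the product, C7 bears no hydrogen: it has its double bond to O2, its single bond to the neighbouring ring carbon and a formal negative charge, while O2 bears a formal positive charge. The new double bond lies inside the ring.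

B3LYP-D3(BJ)/def2-SVP for energies, geometries and harmonic frequencies alike, an ideal gas at 298.15 K and 1 atm; in this class one molecule passes through the saddle point, and barriers count from the minimum at the reactant end of the path. The Gibbs free energy of activation is the electronic barrier plus the changes in zero-point energy and thermal enthalpy, plus the entropy term, which is minus the temperature times the change in entropy. -7.2 kcal/mol: that is the correction of this step, whose barrier is 89.3 kcal/mol in electronic energy and 82.1 kcal/mol in free energy. Taken alone the entropy term amounts to -0.8 kcal/mol; with one molecule, translation is kept and rotation nearly so, and what changes is vibration. The class is counted over 64 steps: their median correction is -6.5 kcal/mol, and four in five of them fall between -7.2 kcal/mol and -6.1 kcal/mol; the step told here lies at the lower end of that range. An estimate for a further step of the class: its electronic barrier with 6.5 kcal/mol taken off, give or take 0.7 kcal/mol; at least four counted steps in five bear that out. 89.3 kcal/mol less 6.5 kcal/mol leaves 82.8 kcal/mol; computed: 82.1 kcal/mol; the gap, 0.7 kcal/mol, lies inside the margin.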